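The reactant `C[c:7]1o[c:9](=O)[n:8](C)[c:1]1N` is a ring of five atoms. C7 carries a methyl group and is bonded to the ring oxygen and to C1. C1 carries the amino group and is bonded to N8. N8 carries a methyl group and is bonded to the carbonyl carbon C9, which in turn is bonded to the ring oxygen and to the carbonyl oxygen. The product `C[C@@:7]1(/[C:1](N)=[N:8]/C)O[C:9]1=O` is a ring of three atoms made of C7, the former ring oxygen and C9, with the carbonyl oxygen still on C9. C7 keeps its methyl group and holds C1 as a substituent outside the ring. C1 keeps its amino group and is now drawn with a double bond to N8, which keeps its methyl group.

Reading one structure against the other gives the bonds that must change. C9-C7 forms, and this closes the ring of three atoms. N8-C9 breaks, and this opens the ring of five atoms. N8-C1 rises to a double bond, while C1-C7 drops to a single bond. The carbonyl carbon thus moves from the nitrogen to the carbon two positions along, and the atoms C9, N8, C1 and C7 form a ring of four atoms at the transition state.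

Three questions are open. Does the path run through one stage or through several? Where on it does the transition state lie? How high is the barrier?

Two conventions come before the numbers. For the energies, barriers are counted from the minimum at the reactant end of the path; unless something else is named they are given in electronic energy, in the gas phase, at B3LYP-D3(BJ)/def2-SVP. For the bonding, the charges are IAO charges and the bond orders are of Wiberg's kind, in the IAO basis.

On the course of the path, the calculation gives that the path has a single stage. The place to look at is then the top, where C9 stands between N8 and C7. According to the calculation, at 54% of the stretch of the path in which the bonds change the electronic energy at B3LYP-D3(BJ)/def2-SVP in the gas phase is 71.5 kcal/mol above the minimum at the reactant end of the path, with C9-C7 at 1.68 Å (bond order 0.55), N8-C9 at 1.72 Å (0.57). This point is the saddle point itself: the transition state lies at 54% of the stretch of the path in which the bonds change, and judged by how far the bond changes have come, the transition state is central.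

How far along does each of the two bonds at C9 reach the middle of its change? The calculation finds that C9-C7 is half changed at 51% of the stretch of the path in which the bonds change and that N8-C9 is half changed at 55% of that stretch.

The height of the top is the next quantity. The calculation yields a barrier of 71.5 kcal/mol in electronic energy above the minimum at the reactant end of the path at B3LYP-D3(BJ)/def2-SVP in the gas phase. A single-point energy on the same geometries yields a barrier of 69.9 kcal/mol in electronic energy above the minimum at the reactant end of the path at ωB97M-V/def2-TZVP//B3LYP-D3(BJ)/def2-SVP in the gas phase.

What remains is the product end of the stretch, where the thing to look at is the distance of N8 from C9 and the state of the small ring. There the calculation finds that at 98% of the stretch of the path in which the bonds change the electronic energy at B3LYP-D3(BJ)/def2-SVP in the gas phase is 55.0 kcal/mol above the minimum at the reactant end of the path, with C9-C7 at 1.48 Å (bond order 0.87), N8-C9 at 2.27 Å (0.09).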